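The bonds to be made and broken can be read from `CN(C)C(=O)C[CH2:7][c:9]1[n:5][o:8][c:4](=O)[o:2]1>>CN(C)C(=O)C[CH2:7][N:5]=[C:9]=[O:2].O=[C:4]=[O:8]`. C7-N5 forms. C7-C9 breaks. N5-O8 breaks. C4-O2 breaks. The step drawn here, read from left to right, is a loss of carbon dioxide from a dioxazolone to an isocyanate (the Lossen type).

What is the starting molecule? `CN(C)C(=O)C[CH2:7][c:9]1[n:5][o:8][c:4](=O)[o:2]1` is a short chain with a different group at each end. One end is a dimethylamide group: a carbonyl carbon bearing a nitrogen with two methyl groups. That carbonyl carbon bears a methylene group, which is bonded to a second methylene group, C7. The other end of the chain is a five-membered ring.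

Which atoms make up the ring? Going round from C9, they are N5, O8, C4 and O2, and O2 closes the ring back onto C9. The ring therefore holds two carbons, one nitrogen and two oxygens, with a carbon-nitrogen double bond between C9 and N5 as drawn.

What sits at the reacting atoms? C7 bears two hydrogens and the rest of the chain, and its one link to the ring runs to C9. C9 has no further substituent. N5 bears nothing beyond its two ring neighbours, C9 and O8. C4 carries a carbonyl oxygen outside the ring, and O8 and O2 are its two ring neighbours.

What is new in the products? C9-O2 rises to a double bond, and O8-C4 rises to a double bond too. The chain product, `CN(C)C(=O)C[CH2:7][N:5]=[C:9]=[O:2]`, now ends in an isocyanate group, with C7 bonded to N5. The dimethylamide group is unchanged. The second product is `O=[C:4]=[O:8]`, in which C4 bears O8 and its carbonyl oxygen. Neither product has a ring.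

In this class one molecule passes through the saddle point; level, geometries and harmonic frequencies: B3LYP-D3(BJ)/def2-SVP, gas phase; both barriers count from the reactant at its lowest located minimum. Zero-point energy is what a molecule's vibrations keep at absolute zero; a barrier takes in its change from starting point to saddle point. This reaction's barrier: 39.8 kcal/mol in electronic energy, 36.3 kcal/mol with zero-point energy; the correction is -3.5 kcal/mol. 233 reactions of the class are counted: their median correction is -3.2 kcal/mol, and four of five run from -3.3 kcal/mol to -3.0 kcal/mol. For a further reaction of the class: its electronic barrier less 3.2 kcal/mol, margin 0.2 kcal/mol: enough in at least four of five counted reactions. Here: 39.8 kcal/mol less 3.2 kcal/mol leaves 36.6 kcal/mol, against 36.3 kcal/mol computed: 0.3 kcal/mol apart, outside the margin.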